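`[H]/[N:6]=[CH:2]/C(=C)C.[CH3:5][NH:4][NH2:3]`

C2, the imine carbon, carries one hydrogen and a side chain: a carbon bearing a methyl group and a terminal methylene. Its double-bond partner N6 has one hydrogen of its own. The other molecule is methylhydrazine, with the methyl carbon C5 on N4 and the amino nitrogen N3 at the other end of the chain. N3 carries two hydrogens, N4 carries one, and C5 carries three, among them H5. The reaction as drawn is `[H]/[N:6]=[CH:2]/C(=C)C.[CH3:5][NH:4][NH2:3]>>[NH:4]=[CH2:5].C=C(C)[CH:2]([NH2:6])[NH2:3]`.

Reading the labels across the arrow, N3-C2 forms and H5-N6 forms, while C5-H5 breaks and N4-N3 breaks. C2-N6 drops to a single bond and C5-N4 rises to a double bond. So the imine takes up an amino group on C2 and a hydrogen on N6, and what remains of the hydrazine is the small imine `[CH2:5]=[NH:4]`. The other product, `C=C(C)[CH:2]([NH2:6])[NH2:3]`, keeps the side chain with its carbon-carbon double bond just as drawn. The six atoms N3, C2, N6, H5, C5 and N4 make up the ring at the transition state, and all of this happens in one step.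

What would a chemist make of this from the drawing alone? The forecaster reasoned that N3 would be the nucleophile and C2 the electrophile. The forecaster thought that the side chain should help to carry developing charge, which is probably mistaken, since addition at C2 takes the side chain out of conjugation with N6. The forecaster reasoned that the bond from N3 to C2 would form first and leave negative character on N6. That negative nitrogen should then pull H5 off C5 as a proton. The forecaster argued that N4-N3 would have to wait until the loss of H5 freed the lone pair on N4 (a mistake: the electron pair freed is that of the C5-H5 bond), so H5-N6 should form before N4-N3 breaks. The path should then run in two stages: addition of N3 to C2, then hydrogen transfer with cleavage of N4-N3. The forecaster judged that the bond-forming events would dominate the transition state and that C5-H5 would be only partly stretched there; it concluded that the transition state would be central. The forecaster expected that breaking the strong C5-H5 bond would cost energy, and that the weak N4-N3 bond and the conjugated imine would lower the barrier.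

Now to the calculation. What follows is electronic energy at B3LYP-D3(BJ)/def2-SVP in the gas phase wherever nothing else is named, with each barrier counted from the complex of the two partners. The bond orders are of Wiberg's kind, in the IAO basis and the charges are IAO charges. The place to look first is the ring, and in it the four bonds that carry the action: the two at N3 and the two at H5. 51% into the stretch of the path in which the bonds change, the electronic energy at B3LYP-D3(BJ)/def2-SVP in the gas phase stands at 56.3 kcal/mol above the complex of the two partners; N3-C2 is 1.70 Å long (bond order 0.62), H5-N6 is 1.33 Å long (0.40), C5-H5 is 1.44 Å long (0.53), N4-N3 is 1.44 Å long (0.99).

Where, then, is the top of the barrier? The transition state comes at 56% of the stretch of the path in which the bonds change. The blind forecast that the transition state would be central holds: judged by how far the bond changes have come, the transition state is central. How high is that top? The calculation gives a barrier in electronic energy above the complex of the two partners at B3LYP-D3(BJ)/def2-SVP in the gas phase that comes to 59.1 kcal/mol. Beside it stands a barrier in electronic energy above the complex of the two partners at ωB97M-V/def2-TZVP//B3LYP-D3(BJ)/def2-SVP in the gas phase that comes to 60.8 kcal/mol. The blind forecast of 32.0 kcal/mol for the barrier in electronic energy above the complex of the two partners at B3LYP-D3(BJ)/def2-SVP in the gas phase was 27.1 kcal/mol too low.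

Now to the atoms at the top itself. The bond between the two nitrogens is the one to compare the others with. At the transition state, N3-C2 is further along than N4-N3, and at the transition state, C5-H5 is further along than N4-N3. At the transition state, N4-N3 is less advanced than H5-N6.

Do the bonds change together or one after the other? Each bond has its own mark on the stretch where the changes happen. N3-C2 reaches half of its change at 42% of the stretch of the path in which the bonds change. H5-N6 reaches half of its change at 52% of that stretch, and C5-H5 reaches half of its change at 52% of that stretch. N4-N3 reaches half of its change at 78% of that stretch. Take the two bonds at H5: along the path C5-H5 and H5-N6 change together. Then take the bond between the two nitrogens: along the path N3-C2 changes before N4-N3, and along the path N4-N3 lags behind C5-H5. The blind forecast that H5-N6 would change before N4-N3 along the path holds: along the path N4-N3 lags behind H5-N6. That leaves the shape of the path as a whole. The forecast that the path would run in two stages does not hold: the path runs in one stage.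

Past the top, the bonds to watch are the two that break. 97% into the stretch of the path in which the bonds change, the electronic energy at B3LYP-D3(BJ)/def2-SVP in the gas phase stands at 22.9 kcal/mol above the complex of the two partners; N3-C2 is 1.48 Å long (bond order 0.95), H5-N6 is 1.01 Å long (0.89), C5-H5 is 2.14 Å long (0.03), N4-N3 is 1.95 Å long (0.20). At 97% of that stretch the path is not yet at its end: the energy there lies 42.4 kcal/mol above the minimum at the product end of the path. The step has a reaction energy in electronic energy between the minima at the two ends of the path at B3LYP-D3(BJ)/def2-SVP in the gas phase that comes to -19.5 kcal/mol.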